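The 2-pyridyl member: `c1ccc([C@H:3]2[N:5]=[CH:8][CH2:6]2)nc1>>c1ccc(/[CH:3]=[N:5]/[CH:8]=[CH2:6])nc1`. The 4-fluorophenyl member: `Fc1ccc([C@@H:3]2[CH2:6][CH:8]=[N:5]2)cc1>>Fc1ccc(/[CH:3]=[N:5]/[CH:8]=[CH2:6])cc1`.

Taken from left to right as drawn, each of the two reactions is a four-electron ring opening of a 1-azetine.

One change separates the two: the group on C3 is a 2-pyridyl ring in the 2-pyridyl member and a 4-fluorophenyl ring in the 4-fluorophenyl member. Left-hand side, both reactions: a four-membered ring holding one nitrogen and carrying that group. Going round it: C3, N5, C8, C6, back to C3, with the double bond between N5 and C8. Right-hand side, both reactions: an open chain of the same four atoms, with the group on C3 at one end and the methylene C6 at the other. Bond changes, same for both: C6-C3 breaks, which opens the ring. N5-C3 rises to a double bond. C6-C8 rises to a double bond. C8-N5 drops to a single bond. Note where the group sits: directly on C3, an atom whose bonds change, on both sides of both reactions. Within the group, the pyridine nitrogen is next to the ring carbon bound to C3, two bonds from C3. In the 4-fluorophenyl ring, the fluorine stands on the ring carbon opposite the one bound to C3.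

Right-hand side less left-hand side, taken between the reactant and the product, each at its lowest located minimum: that is either member's reaction energy; two reaction energies within 1.0 kcal/mol of each other are too close to call; otherwise the more negative one is named as the lower; reactants and products keep the structures optimised at B3LYP-D3(BJ)/def2-SVP, at whichever level their energy is computed; the four reaction energies are electronic energies, computed for the gas phase.

Taken at M06-2X/def2-TZVP, the reaction energy is -10.3 kcal/mol in the 2-pyridyl member's case and -12.0 kcal/mol in the 4-fluorophenyl member's: the 4-fluorophenyl member is lower in reaction energy by 1.7 kcal/mol.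

The 2-pyridyl member has a reaction energy of -8.0 kcal/mol at ωB97M-V/def2-TZVP, the 4-fluorophenyl member one of -9.6 kcal/mol; the two differ by 1.6 kcal/mol, with the 4-fluorophenyl member the lower.

The difference, the 4-fluorophenyl member's reaction energy less the 2-pyridyl member's, is itself a reaction energy: that of a formal exchange, the 4-fluorophenyl member's reaction run forwards and the 2-pyridyl member's run backwards.

The shifts from M06-2X/def2-TZVP to ωB97M-V/def2-TZVP are +2.3 kcal/mol (the 2-pyridyl member) and +2.4 kcal/mol (the 4-fluorophenyl member); the difference reads -1.7 kcal/mol at M06-2X/def2-TZVP and -1.6 kcal/mol at ωB97M-V/def2-TZVP and so changes by 0.1 kcal/mol.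

Within the class (399 counted pairs from 336 reactions), by size, reaction energies shift by 2.1 kcal/mol in the median and differences change by 0.2 kcal/mol; eight in ten differences change by no more than 0.6 kcal/mol; a lower member is named at M06-2X/def2-TZVP in 296 pairs; at ωB97M-V/def2-TZVP that member stays lower in 273, gives way in none, and the call is too close in 23; this pair was itself counted for the class.

If a pair is a new one of this class, take the difference as it stands at M06-2X/def2-TZVP and use that value at ωB97M-V/def2-TZVP: eight pairs out of ten stay within 0.6 kcal/mol; the ranking is kept in 273 of 296 ranked pairs; one reaction energy alone shifts by 2.1 kcal/mol in the median, at least double the 0.2 kcal/mol of a difference; the counts compare one setting with the other and give no verdict on either level.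

This pair's own difference changes by 0.1 kcal/mol between the two settings, within the rule's 0.6 kcal/mol; the ranking is the same both times: the 4-fluorophenyl member lies lower at M06-2X/def2-TZVP and at ωB97M-V/def2-TZVP.

How often such an estimate holds was counted on some computed cases of the class; for further cases it may hold less often.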